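Start with the groups at the reacting atoms in this reaction: `[CH:2]#[N+:1][O-:3].COc1ccc(C[C:7]#[CH:9])cc1>>COc1ccc(C[c:7]2[o:3][n:1][cH:2][cH:9]2)cc1`. The step drawn here, read from left to right, is a 1,3-dipolar cycloaddition of a nitrile oxide to an alkyne. What do you see on the nitrile oxide `[CH:2]#[N+:1][O-:3]`? Its carbon C2 carries one hydrogen, N1 has a formal positive charge and O3 a formal negative charge. And on the alkyne `COc1ccc(C[C:7]#[CH:9])cc1`? You find a hydrogen on C9, while C7 carries a methylene group, and that methylene links the triple bond to a benzene ring with a methoxy group in the para position. Which bonds must form? Two of them: C2-C9 joins the carbon of the nitrile oxide to the alkyne carbon that bears hydrogen, and O3-C7 joins the oxygen to the alkyne carbon that bears the methylene group. What do you get in the product `COc1ccc(C[c:7]2[o:3][n:1][cH:2][cH:9]2)cc1`? You get a five-membered ring running C7, O3, N1, C2, C9, with the methylene group on C7. Each reactant brings one bond drawn triple into that ring: C2-N1 from the nitrile oxide and C9-C7 from the alkyne.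

Each barrier stands above the separated molecules; the structures are the gas-phase ones throughout, and a solvent model is laid on them in single-point calculations; barriers are told in electronic energy, at B3LYP-D3(BJ)/def2-SVP. This step's barrier is 11.1 kcal/mol in the gas phase and 12.0 kcal/mol in a conductor-like polarizable continuum model of toluene: a change of +0.9 kcal/mol. Taking the 285 counted steps of the class together, eight of ten shifts lie from +0.6 kcal/mol to +1.6 kcal/mol, around a median of +1.1 kcal/mol; this step belongs to those counted and lies within that span. If a further step of this class is in question, to get the barrier in the conductor-like model of toluene, add 1.1 kcal/mol to the one in the gas phase; the margin on that is 0.5 kcal/mol, the farthest that the span runs from its median; the margin is as wide as the shift scatters in the class and says nothing of a model's accuracy. Worked through for this step, 11.1 kcal/mol plus 1.1 kcal/mol equals 12.2 kcal/mol; the barrier computed in the conductor-like model of toluene is 12.0 kcal/mol; the gap, 0.2 kcal/mol, lies inside the margin; had nothing been added, 0.9 kcal/mol would lie between the two.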